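Before anything happens, read the two ends of this step as drawn, and look at the groups on and next to the reacting atoms: `[H]/N=[C:3](\N)[C:9](=C)[N:8]=[O:2]>>[H]/N=[C:3](\N)[N+:8]([O-:2])=[C:9]=C`. The steps classed with this one are steps that start from one molecule, taken from a public data set and computed anew; they share one pattern of bonds with it: a carbon-nitrogen bond forms, a carbon-carbon bond breaks, a carbon-nitrogen single bond becomes a double bond and a nitrogen-oxygen double bond becomes a single bond. The sorting looks at the changing bonds and at which of them share an atom, at nothing beyond in the molecule; the members hold up to 8 non-hydrogen atoms.

Now to this molecule. What sits at C3? Two nitrogens: an amino group and a doubly bonded imine nitrogen that carries a hydrogen. The third bond of C3 runs to C9. And what sits at C9? It holds a terminal methylene group through a double bond, and it holds N8, the nitrogen of a nitroso group, whose double bond runs to O2. N8 and C3 have no bond between them in the reactant; they are linked through C9 alone. Which bonds change, then? C3-C9 breaks and C3-N8 forms, and in the same step C9-N8 rises to a double bond and N8-O2 drops to a single bond. At the saddle point, C3, C9 and N8 form a three-membered ring, with O2 outside it. What is new in the product? N8 bears a formal positive charge, O2 bears a formal negative charge, and C9 stands between two double bonds, one to N8 and one to the methylene carbon.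

One level throughout, B3LYP-D3(BJ)/def2-SVP, gas phase, geometries and harmonic frequencies included; in this class one molecule passes through the saddle point; each barrier is taken from the minimum at the reactant end of the path. No vibration is ever at rest; what all of them keep at absolute zero is the zero-point energy, and its change enters the barrier. -3.8 kcal/mol: that is the correction of this step, whose barrier is 64.8 kcal/mol in electronic energy and 61.0 kcal/mol with zero-point energy. 31 steps of the class are counted: their median correction is -1.7 kcal/mol, and four of five run from -2.4 kcal/mol to -1.0 kcal/mol; this step's correction lies under that range. An estimate for a further step of the class: its electronic barrier with 1.7 kcal/mol taken off, give or take 0.7 kcal/mol; at least four counted steps in five bear that out. The rule's answer for this step is 63.1 kcal/mol, the calculated barrier 61.0 kcal/mol; they part by 2.1 kcal/mol: outside the margin.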